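Bonds to make and break in `CO[C:3](C)=[C:4]=O.COC(C)=[C:7]=[O:1]>>CO/C(C)=[C:7]1/[C@@:3](C)(OC)[C:4](=O)[O:1]1`: C3-C7 forms, C4-O1 forms, and no bond breaks outright. C3-C4 drops to a single bond, and C7-O1 drops to a single bond.

Note to self: the two reactants are one and the same molecule, a ketene with a methoxy group and a methyl group on its end carbon, but they play different roles here. One gives up a carbon-carbon double bond: that is the molecule with C3 and C4. The other gives up a carbon-oxygen double bond: that is the molecule with C7 and O1. Each of the two new bonds joins one reactant to the other, and each reactant gives two atoms to the ring of the product.

Start with the molecule holding C3 and C4. C3 bears the methoxy and methyl groups and has three neighbours as drawn. In the product it has four: the methoxy oxygen, the methyl carbon, C4 and C7. It ends with four single bonds and is a stereocentre in the product. C4 keeps the double bond to its own oxygen, and that carbonyl stands outside the ring of the product.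

Now the molecule with C7 and O1. C7 keeps its double bond to the carbon with the methoxy and methyl groups, and in the product that double bond also stands outside the ring. O1 starts as a terminal oxygen and ends as a ring oxygen with two single bonds, one to C7 and one to C4.

Walk round the product: C3, C4, O1, C7 and back to C3, so a four-membered ring closes, with three carbons and one oxygen. C4 carries both the carbonyl oxygen and O1, so the ring is a lactone. Both methoxy groups and both methyl groups stay on the carbons that bear them as drawn. The product holds every atom of the two reactants, so this is a dimer.

Energies are electronic, at B3LYP-D3(BJ)/def2-SVP; the barrier is counted from the complex of the two partners; each number in a solvent rests on single points at the gas-phase geometries and is set against the gas phase; 0.5 kcal/mol or less counts as about the same.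

For this ring closure the calculation finds a barrier of 17.0 kcal/mol in the gas phase.

With the conductor-like model, acetonitrile lowers the barrier by 2.2 kcal/mol; toluene lowers it by 1.1 kcal/mol.

With SMD, acetonitrile lowers the barrier by 1.8 kcal/mol; toluene lowers it by 0.7 kcal/mol.

The conductor-like model and SMD lie within 0.5 kcal/mol of each other in the barrier, for each solvent.

The charges are IAO charges.

The labelled atoms are C3 and C4 of one reactant and C7 and O1 of the other; at them C3-C7 and C4-O1 form, C3-C4 drops to a single bond and C7-O1 drops to a single bond.

Signs aside, the labelled atoms bear 0.24 e more charge at the transition state than at the reactant end of the path.

In every 100 steps computed alike whose labelled atoms bear over 0.10 e more charge, signs aside, at the transition state, acetonitrile in the conductor-like model lowers the barrier in 71, raises it in 9 and leaves it about the same in 20: this step belongs to the 71 with the lower barrier; in SMD acetonitrile lowers this step's barrier.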